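`C[N+:10](=[CH2:3])[CH2-:5].COC(=O)O[CH:2]=[CH2:7]>>COC(=O)O[C@@H:2]1[CH2:5][N:10](C)[CH2:3][CH2:7]1`

`C/[N+:10]([CH2-:5])=[CH:3]/[C:6](C)=[O:9].COC(=O)O[CH:2]=[CH2:7]>>COC(=O)O[C@@H:2]1[CH2:5][N:10](C)[C@H:3]([C:6](C)=[O:9])[CH2:7]1`

Taken from left to right as drawn, each of the two reactions is a 1,3-dipolar cycloaddition of an azomethine ylide to an alkene.

In both members the alkene on the left-hand side is the same molecule, `[CH2:7]=[CH:2]OC(=O)OC`, with the methoxycarbonyloxy group on C2 and a methylene end at C7. The ylide beside it has a methyl group on N10, a double bond C3-N10, and a formally negative methylene carbon, C5, joined to N10, which carries the formal positive charge. The right-hand side of each member is one molecule, with a five-membered ring of C2, C5, N10, C3 and C7. Two bonds form, C3-C7 and C5-C2, and they join the two ends of the ylide to the two alkene carbons. C3-N10 drops to a single bond, and C7-C2 drops to a single bond. On C3 the hydrogen member has a hydrogen atom where the acetyl member has the acetyl group, attached through C6 and ending in the carbonyl oxygen O9. The changed group therefore sits directly on an atom whose bonds change: on the left-hand side on the doubly bonded carbon of the ylide, on the right-hand side on the ring carbon between N10 and C7.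

One definition serves both members: right-hand side less left-hand side, taken between the separate, relaxed molecules of the two sides; lower means more negative or less positive, and a lower member is named only where the two differ by more than 1.0 kcal/mol; the four reaction energies are electronic energies, computed for the gas phase; reactants and products keep the structures optimised at B3LYP-D3(BJ)/def2-SVP, at whichever level their energy is computed.

At M06-2X/def2-TZVP, -72.2 kcal/mol is computed as the reaction energy of the hydrogen member, -54.0 kcal/mol as that of the acetyl member; the two differ by 18.2 kcal/mol, with the hydrogen member the lower.

The reaction energies at ωB97M-V/def2-TZVP are -75.8 kcal/mol (the hydrogen member) and -58.7 kcal/mol (the acetyl member): the hydrogen member is lower in reaction energy by 17.1 kcal/mol.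

The acetyl member's reaction energy less the hydrogen member's equals the energy of an exchange on paper, in which the acetyl member's reaction runs forwards and the hydrogen member's backwards.

The shifts from M06-2X/def2-TZVP to ωB97M-V/def2-TZVP are -3.6 kcal/mol (the hydrogen member) and -4.7 kcal/mol (the acetyl member); that takes the difference from +18.2 kcal/mol to +17.1 kcal/mol: a change of 1.1 kcal/mol.

For this class the count runs over 603 pairs, which draw on 487 reactions: 0.3 kcal/mol is the median size of a difference's change, 4.4 kcal/mol that of a reaction energy's shift; in eight pairs out of ten the change is 0.7 kcal/mol or less; a lower member can be named at M06-2X/def2-TZVP in 473 pairs: at ωB97M-V/def2-TZVP the same member is lower in 445, the other in none, and the call is too close in 28; this pair is one of the pairs counted for the class.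

On a further pair from this class, take the difference at ωB97M-V/def2-TZVP to be its value at M06-2X/def2-TZVP: within 0.7 kcal/mol of that value eight times out of ten; in 445 of the 473 ranked pairs the lower member stays the same; a difference changes by 0.3 kcal/mol in the median, a reaction energy on its own shifts by 4.4 kcal/mol: at least twice as much; agreement between the two settings is counted; the accuracy of either level is a separate matter.

Carried over unchanged, this pair's difference would be off by 1.1 kcal/mol, outside the 0.7 kcal/mol allowed; the hydrogen member stays the lower member, at M06-2X/def2-TZVP and at ωB97M-V/def2-TZVP.

How often such an estimate holds was counted on some computed cases of the class; for further cases it may hold less often.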